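`[H]/[N:8]=[C:7](/C)[C:2](=C)[CH2:1]C`

Let us put the bonds on the board before anything else. C1-N8 forms and C1-C2 breaks, and that is the whole change in connectivity that the drawings demand: the ethyl group's methylene carbon C1 is bonded to C2 in the reactant and to N8 in the product. Between them, C7-C2 rises to a double bond and C7-N8 drops to a single bond. The four reacting atoms C1, C2, C7 and N8 make a ring of four at the saddle point.

We have two versions. The hydrogen member is `[H]/[N:8]=[C:7](/C)[C:2](=C)[CH2:1]C>>C=[C:2]=[C:7](C)[NH:8][CH2:1]C`, and the hydroxy member is `C=[C:2](/[C:7](C)=[N:8]\O)[CH2:1]C>>C=[C:2]=[C:7](C)[N:8](O)[CH2:1]C`. The one change is the group on N8, a hydrogen in one case and a hydroxy group in the other. It sits directly on an atom that receives a new bond.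

What does that do to the height of the barrier? What does it do to the new bond at nitrogen, to the breaking bond opposite, and to the charges around the ring?

For the energies we need a convention: what follows is electronic energy at B3LYP-D3/TZVP in the gas phase wherever nothing else is named, with each barrier counted from the reactant as the data set optimised it on its own. The energies are the RGD1 data set's own, at B3LYP-D3/TZVP; the set assigned each saddle point to its reaction with a trained classifier and reports no path followed from any of them at a DFT level; bond orders and charges are ours, at B3LYP-D3(BJ)/def2-SVP on the data set's geometries. On the barrier the calculation gives a plain answer: the barrier in electronic energy at B3LYP-D3/TZVP in the gas phase (above the reactant as the data set optimised it on its own) of the hydroxy member and that of the hydrogen member lie 0.7 kcal/mol apart, which counts as about the same.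

Now the two saddle points, side by side. The group stands on N8. The bond to ask about next is C1-N8, and the calculation finds that C1-N8 at the transition state of the hydrogen member, 2.14 Å, and that bond at the transition state of the hydroxy member, 2.13 Å, are about the same. Then the bond that breaks: C1-C2 at the transition state of the hydrogen member, 2.41 Å, is longer than that bond at the transition state of the hydroxy member, 2.36 Å.

Before any word on progress or charge, a note on definitions: the bond orders are of Wiberg's kind, in the IAO basis and the charges are IAO charges, at B3LYP-D3(BJ)/def2-SVP on the data set's geometries. Within the hydrogen member, at the transition state of the hydrogen member, C1-N8 is less advanced than C1-C2. For the pair as a whole, the transition state is central in both members.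

Where does the charge sit? We begin at the substituted atom, where the charge on N8 at the transition state of the hydroxy member, -0.10 e, is more positive than that at the transition state of the hydrogen member, -0.38 e. At the carbon that gives up the ethyl group, the charge on C2 at the transition state of the hydrogen member, -0.19 e, is more negative than that at the transition state of the hydroxy member, -0.08 e. On the migrating carbon itself, the charge on C1 at the transition state of the hydrogen member, -0.14 e, is more positive than that at the transition state of the hydroxy member, -0.18 e.

That leaves the product side, where nitrogen carries the ethyl group together with either hydrogen or hydroxy, and the calculation gives that the reaction energy in electronic energy at B3LYP-D3/TZVP in the gas phase (between the molecules of the two sides, each as the data set optimised it on its own) for the hydrogen member, 21.5 kcal/mol, is lower than that for the hydroxy member, 30.7 kcal/mol.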